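In `CC(C)/[CH:7]=[S+:6]/[O-:8].Clc1cccc([CH:1]=[CH2:3])c1>>CC(C)[C@H:7]1[S:6][O:8][CH2:3][C@H:1]1c1cccc(Cl)c1`, C7 carries an isopropyl group and one hydrogen. It is doubly bonded to S6, which is drawn with a positive formal charge and bears O8, drawn with a negative formal charge. The partner is a terminal alkene: C1 carries one hydrogen and a phenyl ring with chlorine at the meta position, while C3 is a methylene end. Reading across the arrow, C7 becomes bonded to C1 and O8 becomes bonded to C3, so two new bonds form, C7-C1 and O8-C3. C7-S6 drops to a single bond, and C1-C3 drops to a single bond. The product `CC(C)[C@H:7]1[S:6][O:8][CH2:3][C@H:1]1c1cccc(Cl)c1` holds a ring of five atoms, C7, S6, O8, C3 and C1, with the isopropyl group on C7 and the aryl group on the neighbouring C1. The step drawn here, read from left to right, is a 1,3-dipolar cycloaddition of a sulfine (a thiocarbonyl oxide) to an alkene.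

The saddle point and the minima on both sides were optimised at B3LYP-D3(BJ)/def2-SVP in the gas phase, and each other level named below is a single point on those geometries. At the saddle point the reacting atoms form a ring of five atoms, and the arrangement is endo. How high is the barrier at the geometry's own level? What do the two other levels give for this same saddle point? How far does each of them stand from the geometry's own level?

Unless something else is named, an energy here is an electronic energy at B3LYP-D3(BJ)/def2-SVP in the gas phase, and a barrier is counted from the separated molecules. The calculation assigns this step a 4.9 kcal/mol barrier in electronic energy above the separated molecules at B3LYP-D3(BJ)/def2-SVP in the gas phase. A single point on the same structures yields an 8.2 kcal/mol barrier in electronic energy above the separated molecules at M06-2X/6-31G(d)//B3LYP-D3(BJ)/def2-SVP in the gas phase. A further single point on them yields a 4.4 kcal/mol barrier in electronic energy above the separated molecules at PBE0-D3(BJ)/def2-SVP//B3LYP-D3(BJ)/def2-SVP in the gas phase.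

Now the other end of the step, the ring product set against the two starting molecules. The geometry's own level arrives at a reaction energy of -42.5 kcal/mol in electronic energy between the separate, relaxed molecules of the two sides at B3LYP-D3(BJ)/def2-SVP in the gas phase. The single point on the same minima comes to a reaction energy of -50.6 kcal/mol in electronic energy between the separate, relaxed molecules of the two sides at M06-2X/6-31G(d)//B3LYP-D3(BJ)/def2-SVP in the gas phase. The remaining single point comes to a reaction energy of -49.7 kcal/mol in electronic energy between the separate, relaxed molecules of the two sides at PBE0-D3(BJ)/def2-SVP//B3LYP-D3(BJ)/def2-SVP in the gas phase.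

What separates each single-point barrier from the barrier at the geometry's own level? Going from B3LYP-D3(BJ)/def2-SVP to M06-2X/6-31G(d)//B3LYP-D3(BJ)/def2-SVP, in electronic energy in the gas phase, raises the barrier, counted from the separated molecules, by 3.3 kcal/mol. For the remaining level, going from B3LYP-D3(BJ)/def2-SVP to PBE0-D3(BJ)/def2-SVP//B3LYP-D3(BJ)/def2-SVP, in electronic energy in the gas phase, moves the barrier, counted from the separated molecules, by 0.6 kcal/mol, which counts as about the same. Outside that comparison, ωB97M-V/def2-TZVP, which benchmarks usually find more accurate, gives this step a barrier of 16.6 kcal/mol and a reaction energy of -33.9 kcal/mol on the same geometries.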